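`F[C@@H:4]1[CH:6]=[CH:3][O:9]1>>F/[CH:4]=[CH:6]/[CH:3]=[O:9]`

`C[Si](C)(C)[C@H:4]1[CH:6]=[CH:3][O:9]1>>C[Si](C)(C)/[CH:4]=[CH:6]/[CH:3]=[O:9]`

The two reactions shown share their class: either one, taken from left to right as drawn, is a four-electron ring opening of a 2H-oxete.

The single change between the two structures lies on C4: the fluoro member bears a fluorine atom there, the trimethylsilyl member a trimethylsilyl group bonded through silicon. On the left-hand side of each reaction stands a four-membered ring containing one oxygen atom. Its atoms run O9, C3, C6, C4, with a double bond between C3 and C6. On the right-hand side stands an open chain running from C4 through C6 and C3 to a carbonyl oxygen, O9. In both reactions O9-C4 breaks, C3-C6 drops to a single bond, and C6-C4 and O9-C3 each rise to a double bond. The changed group stands directly on an atom whose bonds change, on both sides: on the left-hand side on C4, the ring atom bonded to O9 and C6; on the right-hand side on C4, the chain end double-bonded to C6.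

What is compared throughout is the electronic reaction energy at B3LYP-D3(BJ)/def2-SVP; a difference of 1.0 kcal/mol or less is too close to call; above that, the lower reaction energy is the more negative or less positive one; the same structures, those optimised in the gas phase, are used in both media; for both members the reaction energy is taken between the reactant and the product, each at its lowest located minimum, right-hand side less left-hand side.

Taken in the gas phase, the reaction energy is -26.8 kcal/mol in the fluoro member's case and -30.5 kcal/mol in the trimethylsilyl member's: a difference of 3.7 kcal/mol, and the trimethylsilyl member lies lower.

For the reaction energy in a conductor-like polarizable continuum model of acetonitrile the calculation returns -28.1 kcal/mol for the fluoro member and -31.9 kcal/mol for the trimethylsilyl member: the trimethylsilyl member is lower in reaction energy by 3.8 kcal/mol.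

The difference, the trimethylsilyl member's reaction energy less the fluoro member's, is what a formal exchange would cost or give: the trimethylsilyl member's reaction forwards together with the fluoro member's backwards.

On going from the gas phase to the conductor-like model of acetonitrile the reaction energy of the fluoro member shifts by -1.3 kcal/mol, the one of the trimethylsilyl member by -1.4 kcal/mol; the difference between the two changes by 0.1 kcal/mol, from -3.7 kcal/mol to -3.8 kcal/mol.

The count for this class covers 368 pairs built from 264 reactions: by size, reaction energies shift by 1.0 kcal/mol in the median and differences change by 0.6 kcal/mol; eight in ten differences change by no more than 1.1 kcal/mol; 303 pairs can be ranked in the gas phase, and in the conductor-like model of acetonitrile the ranking is unchanged in 289, reversed in none and lost, as too close, in 14; this pair is part of that count.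

For one more pair from the class, take the difference as it stands in the gas phase and use that value in the conductor-like model of acetonitrile: eight pairs out of ten stay within 1.1 kcal/mol; in 289 of the 303 ranked pairs the lower member stays the same; for a single reaction energy the median shift is 1.0 kcal/mol, above the difference's 0.6 kcal/mol yet under two times that; whether the continuum model is right in itself, these counts do not say.

The rule, applied to this pair, misses by 0.1 kcal/mol, within the 1.1 kcal/mol allowed; in the gas phase as in the conductor-like model of acetonitrile, the lower reaction energy belongs to the trimethylsilyl member.

How often such an estimate holds was counted on some computed cases of the class; for further cases it may hold less often.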